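Which bonds have to be made and broken in `COC(=O)[C:6]1=[C:3](C2CC2)[CH2:2][N:8]=[N:4][CH2:7]1>>COC(=O)[C:6]([C:3](C1CC1)=[CH2:2])=[CH2:7].[N:8]#[N:4]`, and which molecules stand on its two sides?

The step drawn here, read from left to right, is a retro-Diels-Alder loss of dinitrogen from a 3,6-dihydropyridazine to a diene.

C2-N8 and C7-N4 break. No pair of atoms that stands apart in the reactant becomes bonded; the new bonding lies in bonds that are already there. C2-C3 rises to a double bond, C6-C7 rises to a double bond, and C3-C6 drops to a single bond. N4-N8, a double bond in the reactant, is a triple bond in the product.

The reactant is a six-membered ring of four carbons and two adjacent nitrogens. C3 and C6 are its two alkene carbons: C6 bears the methyl ester group, joined through the carbonyl carbon, and C3 bears a cyclopropyl group. C2 and C7 are methylene carbons with two hydrogens each; C2 lies between C3 and N8, and C7 lies between C6 and N4. N4 and N8 carry no substituents.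

Two separate molecules stand on the product side. One is dinitrogen, made of N4 and N8. The other is an open-chain diene, a four-carbon chain running from C2 through C3 and C6 to C7, with a methylene end at C2 and another at C7.

Each reaction energy is taken between the separate, relaxed molecules of the two sides; one set of geometries, optimised at B3LYP-D3(BJ)/def2-SVP, serves both levels; the energies are electronic, in the gas phase. At B3LYP-D3(BJ)/def2-SVP this step's reaction energy is -24.1 kcal/mol; at B3LYP-D3(BJ)/def2-TZVP it is -30.9 kcal/mol: the reaction energy shifts by -6.8 kcal/mol. In this class, with 345 steps counted, shifts run from -6.6 kcal/mol to -5.5 kcal/mol in eight cases of ten, with a median of -6.1 kcal/mol; this step, one of those counted, lies under that span. For a further step in this class, its reaction energy at B3LYP-D3(BJ)/def2-SVP less 6.1 kcal/mol stands for the one at B3LYP-D3(BJ)/def2-TZVP, with a margin of 0.6 kcal/mol, as far as that span reaches from the median; that margin is on the change of level alone. This step by the rule: -24.1 kcal/mol less 6.1 kcal/mol comes to -30.2 kcal/mol, where B3LYP-D3(BJ)/def2-TZVP gives -30.9 kcal/mol; the difference, 0.7 kcal/mol, is outside the margin.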